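`Clc1ccc([N:5]=[N+:2]=[N-:4])cc1.C[C:8]#[C:1]C(F)F`

The ring in which the bonds change has five atoms, N5, N2 and N4 from the azide and C8 and C1 from the alkyne, in the reaction `Clc1ccc([N:5]=[N+:2]=[N-:4])cc1.C[C:8]#[C:1]C(F)F>>C[c:8]1[n:5](-c2ccc(Cl)cc2)[n:2][n:4][c:1]1C(F)F`. The step drawn here, read from left to right, is a 1,3-dipolar cycloaddition of an azide to an alkyne. The three nitrogen atoms form a chain. N2 stands in its middle with a formal positive charge, N4 is the free end with a formal negative charge, and N5 is the end that carries the chlorophenyl ring. In the other partner, a triple bond joins C8, which carries the methyl group, to C1, which carries the difluoromethyl group. Two bonds form, N5-C8 and N4-C1, and each links an end of the nitrogen chain to an end of the triple bond. Every atom of both partners stands in the product, where the ring closes with N2 between N5 and N4. The chlorophenyl ring on N5 and the methyl group on C8 are neighbours there, and the difluoromethyl group on C1 stands next to N4. How high is the saddle point on the way to this ring? Does the number stay put when the level of theory or the medium changes? And how far down does the step end? Energies need a convention: Unless something else is named, an energy here is an electronic energy at ωB97M-V/def2-TZVP on geometries from B3LYP-D3(BJ)/def2-SVP in the gas phase and a barrier is counted from the complex of the two partners. For closing this ring the calculation gives a 25.1 kcal/mol barrier at ωB97M-V/def2-TZVP//B3LYP-D3(BJ)/def2-SVP in the gas phase, in electronic energy, above the complex of the two partners. Other levels can be set beside it on the same structures. Keeping the structures of the saddle point and of the minima on both sides as B3LYP-D3(BJ)/def2-SVP gave them, the barrier in electronic energy above the complex of the two partners in the gas phase is 22.2 kcal/mol at B3LYP-D3(BJ)/def2-SVP, 27.7 kcal/mol at M06-2X/def2-TZVP, 25.5 kcal/mol at ωB97X-D/def2-SVP and 25.1 kcal/mol at ωB97M-V/def2-TZVP. The geometries come from the first of these four levels, and the other values can be read against it. From B3LYP-D3(BJ)/def2-SVP to M06-2X/def2-TZVP//B3LYP-D3(BJ)/def2-SVP the barrier, counted from the complex of the two partners, rises by 5.5 kcal/mol; both barriers are in electronic energy in the gas phase. From B3LYP-D3(BJ)/def2-SVP to ωB97X-D/def2-SVP//B3LYP-D3(BJ)/def2-SVP the barrier, counted from the complex of the two partners, rises by 3.3 kcal/mol; both barriers are in electronic energy in the gas phase. Continuum models of a solvent come last. Going from the gas phase to a conductor-like polarizable continuum model of toluene at B3LYP-D3(BJ)/def2-SVP, in electronic energy, moves the barrier, counted from the complex of the two partners, by 0.2 kcal/mol: the two values count as about the same. For a second model of the same solvent, going from the gas phase to the SMD (solvation model based on density) continuum model of toluene at B3LYP-D3(BJ)/def2-SVP, in electronic energy, moves the barrier, counted from the complex of the two partners, by 1.0 kcal/mol: the two values count as about the same. For a different solvent, going from the gas phase to a conductor-like polarizable continuum model of acetonitrile at B3LYP-D3(BJ)/def2-SVP, in electronic energy, moves the barrier, counted from the complex of the two partners, by 0.5 kcal/mol: the two values count as about the same. What remains is where the step leads. The step has a -64.2 kcal/mol reaction energy at B3LYP-D3(BJ)/def2-SVP in the gas phase, in electronic energy, between the minima at the two ends of the path. The ring closure has a -68.0 kcal/mol reaction energy at ωB97M-V/def2-TZVP//B3LYP-D3(BJ)/def2-SVP in the gas phase, in electronic energy, between the minima at the two ends of the path.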